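`CC[C:7]#[N+:2][O-:3].O=C[C:4](Cl)=[CH2:1]`

Notes to self. The ring of atoms in which the bonds change runs C7, N2, O3, C1, C4: at the saddle point the reacting atoms form a ring of five atoms, with the aldehyde carbonyl group s-trans to the reacting C4-C1 double bond. The two molecules are `CC[C:7]#[N+:2][O-:3]`, with an ethyl group on C7 and the formal negative charge on O3, and `O=C[C:4](Cl)=[CH2:1]`, where C4 carries both the chlorine and the aldehyde group and C1 is the methylene end. Reading the product `CC[C:7]1=[N:2][O:3][CH2:1][C@@:4]1(Cl)C=O` against them: C7-C4 forms and O3-C1 forms. C7-N2 is drawn triple on the reactant side and double in the product. C4-C1 drops to a single bond. C4 ends up bonded to four different groups, so a stereocentre is made there.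

The saddle point and the minima on both sides were optimised at B3LYP-D3(BJ)/def2-SVP in the gas phase; each other level named below is a single point on those geometries. Questions to keep open while reading on: how high is the barrier, and how far does the number differ from level to level?

Convention for the energies: what follows is electronic energy at B3LYP-D3(BJ)/def2-SVP in the gas phase wherever nothing else is named, with each barrier counted from the separated molecules.

Shifts come ahead of the absolute values. Starting with the same functional name without the added term and with the other basis set, set against B3LYP-D3(BJ)/def2-SVP, B3LYP/6-31G(d)//B3LYP-D3(BJ)/def2-SVP raises the barrier, counted from the separated molecules, by 7.0 kcal/mol, both in electronic energy in the gas phase. Keeping the geometry's own basis set, set against B3LYP-D3(BJ)/def2-SVP, B3LYP/def2-SVP//B3LYP-D3(BJ)/def2-SVP raises the barrier, counted from the separated molecules, by 8.4 kcal/mol, both in electronic energy in the gas phase. For the remaining level, set against B3LYP-D3(BJ)/def2-SVP, M06-2X/def2-TZVP//B3LYP-D3(BJ)/def2-SVP raises the barrier, counted from the separated molecules, by 6.6 kcal/mol, both in electronic energy in the gas phase.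

Now the barriers themselves, with the geometry's own level at the head of the row and the others in the order used above: the barrier in electronic energy above the separated molecules in the gas phase, always with the saddle point and the minima on both sides as optimised at B3LYP-D3(BJ)/def2-SVP, comes to 5.1 kcal/mol at B3LYP-D3(BJ)/def2-SVP, 12.2 kcal/mol at B3LYP/6-31G(d), 13.6 kcal/mol at B3LYP/def2-SVP and 11.7 kcal/mol at M06-2X/def2-TZVP.

Reaction energies get their own paragraph. At the geometry's own level the calculation gives a reaction energy in electronic energy between the separate, relaxed molecules of the two sides at B3LYP-D3(BJ)/def2-SVP in the gas phase that comes to -40.0 kcal/mol. Next in the row stands a reaction energy in electronic energy between the separate, relaxed molecules of the two sides at B3LYP/6-31G(d)//B3LYP-D3(BJ)/def2-SVP in the gas phase that comes to -35.3 kcal/mol. Then comes a reaction energy in electronic energy between the separate, relaxed molecules of the two sides at B3LYP/def2-SVP//B3LYP-D3(BJ)/def2-SVP in the gas phase that comes to -32.7 kcal/mol. The final entry is a reaction energy in electronic energy between the separate, relaxed molecules of the two sides at M06-2X/def2-TZVP//B3LYP-D3(BJ)/def2-SVP in the gas phase that comes to -41.3 kcal/mol.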